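How much can one group on one alkene carbon do to a ring closure? Anyone planning rings like this starts from the drawing, and here is the 2-furyl case: `c1ccc([C:6]#[N+:9][S-:4])cc1.C/[CH:8]=[CH:3]\c1ccco1>>C[C@@H:8]1[C:6](c2ccccc2)=[N:9][S:4][C@@H:3]1c1ccco1`. The chain S4, N9, C6 of the reagent `[S-:4][N+:9]#[C:6]c1ccccc1` bridges the double bond of the alkene `C/[CH:8]=[CH:3]\c1ccco1`. Two bonds form, C6-C8 and S4-C3. C8-C3 drops to a single bond, C6-N9 drops from a triple to a double bond, and the new ring runs through S4, N9, C6, C8 and C3. On the alkene, C8 carries a methyl group and C3 carries the group that varies, while the reagent brings a phenyl ring on C6.

In the second member, the alkene is `C/[CH:8]=[CH:3]\OC`, with a methoxy group in place of the 2-furyl group. Nothing else in the drawing differs. The 2-furyl group joins C3 through a ring carbon, and the methoxy group joins it through its oxygen. The change sits directly on a reacting atom: C3 is the carbon that takes on sulfur.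

That leaves three things to ask. What happens to the barrier when this one group is swapped? What does C3 itself carry at the transition state, and what about S4, the atom arriving at it? And does the neighbouring carbon, C8, notice the swap at all?

Energies come in here, and here the level is ωB97M-V/def2-TZVP//B3LYP-D3(BJ)/def2-SVP in the gas phase, energies are told in electronic energy and a barrier is measured from the separated molecules, save where something else is named. Set side by side, going from the methoxy member to the 2-furyl member raises the barrier in electronic energy above the separated molecules at ωB97M-V/def2-TZVP//B3LYP-D3(BJ)/def2-SVP in the gas phase by 2.9 kcal/mol, from 9.1 kcal/mol to 12.0 kcal/mol.

Now to the transition states, atom by atom. By bond order is meant the Wiberg bond order in the IAO basis, by charge the IAO charge, at B3LYP-D3(BJ)/def2-SVP. The bond to take up to begin with is S4-C3, where the group stands. At the carbon end, the charge on C3 at the transition state of the methoxy member, 0.08 e, is more positive than that at the transition state of the 2-furyl member, -0.15 e. At the sulfur end, the charge on S4 at the transition state of the methoxy member, -0.07 e, is more negative than that at the transition state of the 2-furyl member, 0.02 e.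

Then comes C6-C8, the new bond at the neighbouring alkene carbon. On that carbon, the charge on C8 at the transition state of the 2-furyl member, -0.14 e, is more positive than that at the transition state of the methoxy member, -0.20 e.

What about the progress of the bonds themselves, and the position along the path? In the calculation, the two members are about the same in the mean share of their change in bond order that the two forming bonds have made, the charge on C6 and the synchronicity, all at the transition state. As for where the saddle sits, the transition state is early in both members.

What about the end of the path, with the ring closed? For the finished rings, the reaction energy in electronic energy between the separate, relaxed molecules of the two sides at ωB97M-V/def2-TZVP//B3LYP-D3(BJ)/def2-SVP in the gas phase for the methoxy member, -49.7 kcal/mol, and that for the 2-furyl member, -48.9 kcal/mol, are about the same.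

One more look at the barriers, this time on the method used for the geometries: the barrier in electronic energy above the separated molecules at B3LYP-D3(BJ)/def2-SVP in the gas phase for the 2-furyl member, 6.8 kcal/mol, is higher than that for the methoxy member, 3.5 kcal/mol.

Does the charge on C8 go along with the barrier here?

In this pair the lower barrier in electronic energy above the separated molecules at ωB97M-V/def2-TZVP//B3LYP-D3(BJ)/def2-SVP in the gas phase goes with the more negative charge on C8 at the transition state.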